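The forecaster had the drawing of this step and what was asked: the structures, the bonds that change, the level and the medium. It had no number from the calculation.

The step as drawn is `FC(F)(F)c1ccc([C@@H:1]([O:4][CH:2]=[CH2:5])[CH:8]=[CH2:3])cc1>>FC(F)(F)c1ccc(/[CH:1]=[CH:8]/[CH2:3][CH2:5][CH:2]=[O:4])cc1`. The step drawn here, read from left to right, is a Claisen-type [3,3]-sigmatropic rearrangement of an allyl vinyl or allyl aryl ether, sulfide or amine.

Read the left side first. O4 links C1 to C2, and C2 carries the end carbon C5 by a double bond. C1 also bears a hydrogen, the benzene ring with its trifluoromethyl group, and a second vinyl group, with C8 double-bonded to C3. The right side tells what has to happen: C5-C3 forms and O4-C1 breaks. C2-O4 rises to a double bond, as does C1-C8, while C5-C2 and C8-C3 each drop to a single bond. The product is an aldehyde at C2, with the new alkene on the ring.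

The forecaster reasoned that C1 was the place to watch. It reasoned that a benzylic carbon would let O4-C1 break more easily. The ring on C1 should spread out any positive or radical character there. The trifluoromethyl group should push the barrier up a little, but the forecaster judged the ring's conjugation to be the stronger effect. From this one would expect a barrier somewhat under that of the unsubstituted ether. The forecaster expected the break at C1 to be the advanced part of the change. It expected O4-C1 to be well stretched at the transition state and C5-C3 to be still long. The forecaster reasoned that the large release of energy should pull the transition state toward the reactant side. It concluded that the transition state would be early.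

Now the calculated structures, starting with the bond that goes. The path opens with O4-C1 at 1.42 Å at the reactant end of the path, and the saddle point has O4-C1 at 1.94 Å at the transition state. The forecast of 1.95 Å for O4-C1 is 0.01 Å longer than the calculated value and counts as a hit.

For the new bond, the end of the road is C5-C3 at 1.54 Å at the product end of the path, and the saddle point has C5-C3 at 2.49 Å at the transition state. The forecast of 2.25 Å for C5-C3 is 0.24 Å shorter than the calculated value.

At the saddle point the six reacting atoms lie roughly as in the chair form of cyclohexane. How far has each bond come by then? The bond orders are of Wiberg's kind, in the IAO basis and the charges are IAO charges, at B3LYP-D3(BJ)/def2-SVP. The optimised saddle point carries O4-C1 with a bond order of 0.41 at the transition state and C5-C3 with a bond order of 0.25. The two bonds that end up double stand at C2-O4 with a bond order of 1.37 and C1-C8 with a bond order of 1.30. The two that started double stand at C5-C2 with a bond order of 1.56 and C8-C3 with a bond order of 1.62. Put as progress, O4-C1 has covered 56% of the way to its product bond order, and C5-C3 has covered 25% of the way to its product bond order. On average the two forming and breaking bonds stand at 40% of their change in bond order. The blind forecast that the transition state would be early does not hold: the saddle point is central. Along the path the bonds change in one stage.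

What remains is the energy. For the numbers below, what follows is electronic energy at M06-2X/def2-TZVP on geometries from B3LYP-D3(BJ)/def2-SVP in the gas phase, with each barrier counted from the reactant at its lowest located minimum, wherever nothing else is named. Overall the step comes with a reaction energy of -18.2 kcal/mol at M06-2X/def2-TZVP//B3LYP-D3(BJ)/def2-SVP in the gas phase, in electronic energy, between the reactant and the product, each at its lowest located minimum. The climb to the saddle point comes out as a 31.5 kcal/mol barrier at M06-2X/def2-TZVP//B3LYP-D3(BJ)/def2-SVP in the gas phase, in electronic energy, above the reactant at its lowest located minimum. The blind forecast of 27.0 kcal/mol for the barrier in electronic energy above the reactant at its lowest located minimum at M06-2X/def2-TZVP//B3LYP-D3(BJ)/def2-SVP in the gas phase lies 4.5 kcal/mol under the calculated value.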